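I begin with the ring of six atoms in which the bonds change, and I read it from the reaction as drawn: `CN(C)[C:5](=[S:3])[O:2][CH2:4]/[CH:1]=[CH:6]/CC#N>>CN(C)[C:5]([S:3][C@H:6](CC#N)[CH:1]=[CH2:4])=[O:2]`. The ring runs S3, C5, O2, C4, C1, C6. S3-C6 forms. O2-C4 breaks. C5-O2 rises to a double bond, and so does C4-C1. S3-C5 drops to a single bond, and so does C1-C6. As drawn, from left to right, this step is a [3,3] rearrangement of an O-allylic thiono compound to the S-allylic thiolo compound, drawn as one step. At the saddle point these six atoms lie in a chair.

I want one number for the climb. But what do I mean by the barrier? How high is it in one kind of energy, and where does it stand in the next? What happens when the same geometries meet other levels? I settle the convention now. Here the level is ωB97M-V/def2-TZVP//B3LYP-D3(BJ)/def2-SVP in the gas phase, energies are told in electronic energy and a barrier is measured from the reactant at its lowest located minimum, save where something else is named. For this saddle point the calculation gives a 33.3 kcal/mol barrier in electronic energy above the reactant at its lowest located minimum at ωB97M-V/def2-TZVP//B3LYP-D3(BJ)/def2-SVP in the gas phase.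

I move to the next kind of energy. With zero-point energy I write down a 31.8 kcal/mol barrier in electronic energy with zero-point energy above the reactant at its lowest located minimum at ωB97M-V/def2-TZVP//B3LYP-D3(BJ)/def2-SVP in the gas phase. For the same swap, at B3LYP-D3(BJ)/def2-SVP in the gas phase, electronic energy with zero-point energy in place of electronic energy lowers the barrier, counted from the reactant at its lowest located minimum, by 1.5 kcal/mol. Enthalpy is my next stop, and there I note a 31.5 kcal/mol barrier in enthalpy above the reactant at its lowest located minimum at ωB97M-V/def2-TZVP//B3LYP-D3(BJ)/def2-SVP in the gas phase. For this swap too, at B3LYP-D3(BJ)/def2-SVP in the gas phase, enthalpy in place of electronic energy lowers the barrier, counted from the reactant at its lowest located minimum, by 1.8 kcal/mol. Now free energy. I take a 32.7 kcal/mol barrier in free energy (harmonic, 1 atm) above the reactant at its lowest located minimum at ωB97M-V/def2-TZVP//B3LYP-D3(BJ)/def2-SVP in the gas phase. For the free energy, at B3LYP-D3(BJ)/def2-SVP in the gas phase, free energy (harmonic, 1 atm) in place of electronic energy moves the barrier, counted from the reactant at its lowest located minimum, by 0.6 kcal/mol: the two values count as about the same. I switch the standard state and note a 32.7 kcal/mol barrier in free energy (harmonic, 1 M) above the reactant at its lowest located minimum at ωB97M-V/def2-TZVP//B3LYP-D3(BJ)/def2-SVP in the gas phase. For that standard state, at B3LYP-D3(BJ)/def2-SVP in the gas phase, free energy (harmonic, 1 M) in place of electronic energy moves the barrier, counted from the reactant at its lowest located minimum, by 0.6 kcal/mol: the two values count as about the same.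

The low modes are my next concern. The treatment after Grimme places the entropy of each vibration between that of a harmonic oscillator and that of a free rotor, nearer the rotor the softer the vibration, while zero-point energy and enthalpy stay harmonic. With this treatment I get a 32.2 kcal/mol barrier in free energy (low modes after Grimme, 1 atm) above the reactant at its lowest located minimum at ωB97M-V/def2-TZVP//B3LYP-D3(BJ)/def2-SVP in the gas phase. I switch the standard state once again and get a 32.2 kcal/mol barrier in free energy (low modes after Grimme, 1 M) above the reactant at its lowest located minimum at ωB97M-V/def2-TZVP//B3LYP-D3(BJ)/def2-SVP in the gas phase.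

I keep the geometries and change the level. The barrier in electronic energy above the reactant at its lowest located minimum in the gas phase, always with the saddle point and the minima on both sides as optimised at B3LYP-D3(BJ)/def2-SVP, comes to 27.6 kcal/mol at B3LYP-D3(BJ)/def2-SVP, 32.2 kcal/mol at ωB97X-D/6-311+G(d,p), 34.6 kcal/mol at ωB97X-D/def2-SVP, 33.4 kcal/mol at ωB97X-D/def2-TZVP and 33.3 kcal/mol at ωB97M-V/def2-TZVP. I measure each change against the level of the geometry. In electronic energy in the gas phase, the change from B3LYP-D3(BJ)/def2-SVP to ωB97X-D/6-311+G(d,p)//B3LYP-D3(BJ)/def2-SVP raises the barrier, counted from the reactant at its lowest located minimum, by 4.6 kcal/mol. In electronic energy in the gas phase, the change from B3LYP-D3(BJ)/def2-SVP to ωB97X-D/def2-SVP//B3LYP-D3(BJ)/def2-SVP raises the barrier, counted from the reactant at its lowest located minimum, by 7.0 kcal/mol. In electronic energy in the gas phase, the change from B3LYP-D3(BJ)/def2-SVP to ωB97X-D/def2-TZVP//B3LYP-D3(BJ)/def2-SVP raises the barrier, counted from the reactant at its lowest located minimum, by 5.8 kcal/mol.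

Where does the step lead? The step has a reaction energy of -10.1 kcal/mol in electronic energy between the minima at the two ends of the path at B3LYP-D3(BJ)/def2-SVP in the gas phase. The step has a reaction energy of -11.1 kcal/mol in electronic energy between the minima at the two ends of the path at ωB97M-V/def2-TZVP//B3LYP-D3(BJ)/def2-SVP in the gas phase.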